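Student: In this tetrazole step, what can I read off the drawing on each side, and what does the count of molecules tell me?

Tutor: Let us take the structures as they stand, `O=[N+]([O-])c1ccc(-[n:5]2[n:3][n:7][c:8](C(F)(F)F)[n:4]2)cc1>>O=[N+]([O-])c1ccc([N-:5][N+:4]#[C:8]C(F)(F)F)cc1.[N:3]#[N:7]`, and begin with the groups at the reacting atoms. N5 bears a phenyl ring with a nitro group para to it, and C8 bears a trifluoromethyl group. The step drawn here, read from left to right, is a loss of dinitrogen from a 2-substituted tetrazole to a nitrile imine. The left side is one molecule, `O=[N+]([O-])c1ccc(-[n:5]2[n:3][n:7][c:8](C(F)(F)F)[n:4]2)cc1`, with a five-membered ring of four nitrogens and one carbon. That ring runs N5, N3, N7, C8, N4 and back to N5. The right side holds two molecules. One is dinitrogen, `[N:3]#[N:7]`, made of N3 and N7. The other is the open chain `O=[N+]([O-])c1ccc([N-:5][N+:4]#[C:8]C(F)(F)F)cc1`, in which N5, N4 and C8 stand in a row. Two bonds of the ring break, C8-N7 and N5-N3. The product side has no new bond, as no pair of atoms is joined there that was apart on the reactant side. N3-N7 is drawn as a triple bond in dinitrogen, and C8-N4 is drawn as a triple bond in the chain. N5 is drawn with a negative formal charge and N4 with a positive one, while the ring atoms of the reactant carry none.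

Throughout this class one molecule becomes two; geometries, harmonic frequencies and energies are all computed at B3LYP-D3(BJ)/def2-SVP in the gas phase; the two reaction energies told here are taken between the separate, relaxed molecules of the two sides, as the product side's energy less the reactant side's; each species counts as an ideal gas at 1 atm, 298.15 K. This step's reaction energy is 19.8 kcal/mol in electronic energy and 4.5 kcal/mol in free energy: a correction of -15.3 kcal/mol. One molecule ends as two, so vibration has turned into free motion: the entropy term alone comes to -12.4 kcal/mol; zero-point energy and thermal enthalpy make up the other -2.9 kcal/mol of the correction. Over 8,144 computed steps of every class in which one molecule becomes two (up to 24 non-hydrogen atoms), the median of the corrections is -15.1 kcal/mol and four in five fall between -17.1 kcal/mol and -13.3 kcal/mol; so a step of no known class is estimated by its electronic reaction energy less 15.1 kcal/mol, with 2.0 kcal/mol as the margin. The margin is too narrow for some kinds of splitting, though, which take off about 18 kcal/mol. For the 274 steps counted in this class alone the correction has a median of -16.5 kcal/mol and spans -17.2 kcal/mol to -15.7 kcal/mol in four cases of five; this step lies over that range. To estimate the reaction energy in free energy of a further step of this class, take 16.5 kcal/mol off its electronic reaction energy and allow 0.8 kcal/mol, as far as that range reaches from the median; it is the correction's spread that the margin measures: how accurate the reaction energy is at this level is another matter. For this step the count of molecules alone leads to 4.7 kcal/mol, the calculation to 4.5 kcal/mol: a gap of 0.2 kcal/mol, inside the count's margin of 2.0 kcal/mol. The class's rule, worked likewise: 19.8 kcal/mol less 16.5 kcal/mol gives 3.3 kcal/mol, 1.2 kcal/mol from the computed 4.5 kcal/mol, outside the class's margin of 0.8 kcal/mol; on this step the rule by the count of molecules is the closer of the two.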